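`CC(=O)c1ccc([C@@H:2]([CH3:8])[O:6][CH:1]=[O:7])cc1>>CC(=O)c1ccc([CH:2]=[CH2:8])cc1.[O:6]=[CH:1][OH:7]`

`c1coc([C@@H:2]([CH3:8])[O:6][CH:1]=[O:7])c1>>c1coc([CH:2]=[CH2:8])c1.[O:6]=[CH:1][OH:7]`

Taken from left to right as drawn, each of the two reactions is an ester pyrolysis (syn elimination of an acid from a carboxylic or carbonic ester).

Same in both: the atoms that react. On the left-hand side, the 4-acetylphenyl member and the 2-furyl member each have one molecule, an ester. There, O6 links C2 to C1, C1 is double-bonded to O7, and C2 carries the methyl carbon C8, which holds H8. On the right-hand side, each has two molecules: an alkene with C2 and C8 as its carbons, and formic acid, made up of C1, O6, O7 and H8.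

New on the right, in both members: the H8-O7 bond forms, C8-C2 rises to a double bond, and O6-C1 rises to a double bond. Gone from the left: H8-C8 breaks, C2-O6 breaks, and C1-O7 drops to a single bond.

The one changed group is the ring on C2: 4-acetylphenyl in the 4-acetylphenyl member, 2-furyl in the 2-furyl member. On the left-hand side it stands directly on C2, an atom whose bonds change, as a neighbour of O6 and C8. On the right-hand side it is still on C2, now an alkene carbon. In the 4-acetylphenyl member, the acetyl part lies further off, across the benzene ring from C2. In the 2-furyl member, the ring oxygen lies one ring atom away from C2.

The same structures, those optimised at B3LYP-D3(BJ)/def2-SVP, are used at both levels; right-hand side less left-hand side, taken between the separate, relaxed molecules of the two sides: that is either member's reaction energy; gas phase and electronic energy are common to the four reaction energies; a difference of 1.0 kcal/mol or less is too close to call; above that, the lower reaction energy is the more negative or less positive one.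

At M06-2X/def2-TZVP, 17.7 kcal/mol is computed as the reaction energy of the 4-acetylphenyl member, 15.8 kcal/mol as that of the 2-furyl member; the 2-furyl member's reaction energy is the lower of the two, by 1.9 kcal/mol.

The reaction energies at ωB97M-V/def2-TZVP are 18.1 kcal/mol (the 4-acetylphenyl member) and 16.4 kcal/mol (the 2-furyl member); the difference comes to 1.7 kcal/mol, and the lower value belongs to the 2-furyl member.

On paper, the 2-furyl member's reaction forwards and the 4-acetylphenyl member's backwards add up to an exchange, whose energy is the 2-furyl member's reaction energy less the 4-acetylphenyl member's.

Between M06-2X/def2-TZVP and ωB97M-V/def2-TZVP the shifts in reaction energy are +0.4 kcal/mol for the 4-acetylphenyl member, +0.6 kcal/mol for the 2-furyl member; with its sign, the difference is -1.9 kcal/mol before and -1.7 kcal/mol after the change, 0.2 kcal/mol apart.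

From 216 reactions of this class 202 pairs were formed and counted: signs aside, the median is 0.3 kcal/mol for a reaction energy's shift and 0.3 kcal/mol for a difference's change, and 0.8 kcal/mol bounds the change in eight pairs out of ten; ranking is possible at M06-2X/def2-TZVP for 122 pairs: at ωB97M-V/def2-TZVP the ranking comes out the same in 110, opposite in none, too close to call in 12; this pair is one of the pairs counted for the class.

If a pair is a new one of this class, take the difference at ωB97M-V/def2-TZVP to be its value at M06-2X/def2-TZVP: within 0.8 kcal/mol of that value eight times out of ten; of the 122 ranked pairs the ranking survives in 110; in this class one reaction energy alone shifts no more than a difference changes: 0.3 kcal/mol against 0.3 kcal/mol in the median; the accuracy of either level is not what these counts test.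

For this pair the rule is off by 0.2 kcal/mol, a miss within the 0.8 kcal/mol that covers eight pairs in ten; the 2-furyl member stays the lower member, at M06-2X/def2-TZVP and at ωB97M-V/def2-TZVP.

How often such an estimate holds was counted on some computed cases of the class; for further cases it may hold less often.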